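Study notes, structures first. In the azide `C=CC[N:6]=[N+:3]=[N-:9]` the allyl group sits on N6, N3 is the middle nitrogen with the formal plus charge, and N9 is the terminal nitrogen with the formal minus charge. In the alkene `C[C:8](C(=O)C(F)(F)F)=[CH2:2]` the double bond runs from C8 to C2: C8 carries a methyl group and a carbonyl group whose carbon bears a trifluoromethyl group, while C2 is a methylene end. The drawn product is `C=CC[N:6]1[N:3]=[N:9][CH2:2][C@:8]1(C)C(=O)C(F)(F)F`. The step drawn here, read from left to right, is a 1,3-dipolar cycloaddition of an azide to an alkene.

Two bonds form: N6-C8 joins the allyl-bearing nitrogen to the substituted alkene carbon, and N9-C2 joins the terminal nitrogen to the methylene end. N6-N3 drops to a single bond, and C8-C2 drops to a single bond. In the product N6 carries three single bonds, to the allyl carbon, to N3 and to C8, and the formal charges of N3 and N9 are absent from the drawing. C8 now bears N6, C2, the methyl group and the carbonyl carbon, and the drawing gives it one defined configuration. C2 bears N9, C8 and two hydrogens. At the saddle point the reacting atoms form a ring of five atoms, and the shape is s-trans: the carbonyl group on C8 has its oxygen on the side of its bond to C8 away from C8-C2.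

Every structure stays as optimised in the gas phase; a solvent model changes the energy alone; one level serves throughout, B3LYP-D3(BJ)/def2-SVP, and the energies are electronic; a barrier is counted from the separated molecules. This step's barrier is 8.7 kcal/mol in the gas phase and 9.8 kcal/mol in a conductor-like polarizable continuum model of toluene: a change of +1.1 kcal/mol. With 759 steps of this class counted, eight of ten shifts lie from +0.4 kcal/mol to +1.6 kcal/mol, around a median of +0.9 kcal/mol; this step is one of the counted; it lies within that span. When a further step of the class is taken up, add 0.9 kcal/mol to its barrier in the gas phase to estimate the one in the conductor-like model of toluene, the margin being 0.7 kcal/mol (so far does the span reach from its median); the margin is on the shift alone, not on how true the continuum model is; with 0.7 kcal/mol of margin on 0.9 kcal/mol, eight cases of ten share the sign of the shift, while its size runs from +0.4 kcal/mol to +1.6 kcal/mol. With this step's own numbers the rule reads 8.7 kcal/mol plus 0.9 kcal/mol, or 9.6 kcal/mol, while the conductor-like model of toluene gives 9.8 kcal/mol; the gap, 0.2 kcal/mol, lies inside the margin; had nothing been added, 1.1 kcal/mol would lie between the two. B3LYP-D3(BJ)/def2-SVP puts this step's gas-phase barrier too low: on the same geometries ωB97M-V/def2-TZVP gives 16.7 kcal/mol.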